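On the board we have `c1(C[C@@H]2CC(=NO2)c2cccc(c2)C[CH:5]OCC)ccccc1.O(C([CH:3]=[CH2:4])=O)C>>c1(C[C@@H]2CC(=NO2)c2cc(ccc2)C[C@H:5]([CH2:4][CH:3]C(=O)OC)OCC)ccccc1`. We read the groups first. C5 carries an ethoxy group and an arylmethyl group, C4 is the terminal methylene of the alkene, and C3 carries the ester group. C5-C4 forms, and C4-C3 becomes single. The step is an addition of a carbon radical to an alkene that carries an acceptor group.

From these structures alone, what should we look for? The forecaster reasoned that the oxygen on C5 would make the radical strongly nucleophilic. The ester group should give the alkene a low-lying acceptor orbital. The forecaster argued that attack at C4 would be polarity-matched. It expected delocalisation into the ester group to stabilise the new radical on C3. The forecaster concluded that the transition state should be early and the intrinsic barrier low. It expected a small penalty from the two groups on C5. The forecaster reasoned that the acrylate would bind to the rings of the substrate, and that part of this binding would be lost at the saddle point. That loss should add to the barrier. It expected the forming bond to be long, slightly longer for this activated pair than in a less polarised addition.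

Now the saddle point. Here the calculation returns C5-C4 of length 2.32 Å in the transition structure. The guess of 2.32 Å for C5-C4 proved right to the printed digit. What about the alkene bond? The optimised structures show a C4-C3 separation of 1.32 Å in the path's first minimum, a C4-C3 distance of 1.35 Å at the saddle point and a C4-C3 distance of 1.48 Å at the end of the path.

We want energies now. The neural network potential OrbMol v2 supplied the energies and coordinates. Energies are gas-phase electronic energy, counted from the complex of both partners. How high is the climb? We read a 3.5 kcal/mol barrier. The blind guess of 6.5 kcal/mol for the barrier turned out 3.0 kcal/mol too high. And the balance of the step? For that we have a reaction energy that comes to -23.4 kcal/mol between the two end minima. Only one starting arrangement and conformer of the partners was followed. The potential was trained to match ωB97M-V/def2-TZVPD.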